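`C1COC([C:7]#[N+:1][S-:3])O1.c1coc([CH:6]=[O:2])n1`

The bonds that have to be made are C7-O2 and S3-C6, in the reaction `C1COC([C:7]#[N+:1][S-:3])O1.c1coc([CH:6]=[O:2])n1>>c1coc([C@H:6]2[S:3][N:1]=[C:7](C3OCCO3)[O:2]2)n1`. Two bonds form, and none is drawn as breaking outright. O2-C6 drops to a single bond, while C7-N1, triple in the drawn reactant, is double in the drawn product. S3 and C7 belong to one molecule, `[S-][N+]#CC1OCCO1`, and O2 and C6 to the other. The drawn product `c1coc([C@@H]2OC(C3OCCO3)=NS2)n1` holds one new five-membered ring.

The single change lies in the aldehyde. In this reaction C6 carries the oxazol-2-yl group; in the other member, `Fc1cccc([CH:6]=[O:2])c1`, it carries the 3-fluorophenyl group, and the partner `[S-][N+]#CC1OCCO1` stays as it is. The varied group therefore sits directly on an atom that gains a bond, and that same atom is one end of the carbonyl bond. What does this exchange do to the barrier? What does it do to the two new bonds at the transition state, and to the charges on the two carbonyl atoms? Where does each member end?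

Energies need a convention: unless something else is named, an energy here is an electronic energy at ωB97M-V/def2-TZVP on geometries from B3LYP-D3(BJ)/def2-SVP in the gas phase and a barrier is counted from the separated molecules. In the calculation, going from the 3-fluorophenyl member to the oxazol-2-yl member lowers the barrier in electronic energy above the separated molecules at ωB97M-V/def2-TZVP//B3LYP-D3(BJ)/def2-SVP in the gas phase by 1.9 kcal/mol, from 1.0 kcal/mol to -0.9 kcal/mol.

Each transition state can now be examined, member beside member. Bond orders are Wiberg bond orders in the IAO basis and charges are IAO charges, at B3LYP-D3(BJ)/def2-SVP. As for the place on the path, the transition state is early in both members. The group stands on C6, and the next bond to ask about is S3-C6; then comes C7-O2, at the other carbonyl atom. How do the two members compare there, and at the atoms on the far side of these bonds? The two members are about the same in the C7-O2 distance, the S3-C6 distance, the charge on C7 and the charge on S3, all at the transition state.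

The carbonyl atoms remain. At the carbon that bears the varied group, the charge on C6 at the transition state of the 3-fluorophenyl member, 0.17 e, is more positive than that at the transition state of the oxazol-2-yl member, 0.14 e. O2, at the other end of the carbonyl bond, carries -0.43 e on O2 at the transition state of the 3-fluorophenyl member and -0.41 e on O2 at the transition state of the oxazol-2-yl member.

Where does the step end? For the computed end points, the reaction energy in electronic energy between the separate, relaxed molecules of the two sides at ωB97M-V/def2-TZVP//B3LYP-D3(BJ)/def2-SVP in the gas phase for the oxazol-2-yl member, -43.0 kcal/mol, is lower than that for the 3-fluorophenyl member, -41.6 kcal/mol.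

One further pair of barriers comes from the calculation that supplied the geometries: the barrier in electronic energy above the separated molecules at B3LYP-D3(BJ)/def2-SVP in the gas phase for the oxazol-2-yl member, -4.9 kcal/mol, is lower than that for the 3-fluorophenyl member, -3.5 kcal/mol.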